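Start with what hangs on the chain in `CC[C:3]([CH+]/[CH:4]=[CH:9]/C)=[CH2:5]>>CC[C+:3]1C=[CH:4][C@H:9](C)[CH2:5]1`: an ethyl group sits on C3, a methyl group and one hydrogen sit on C9, and C5 is a plain methylene end with two hydrogens. The step drawn here, read from left to right, is a 4 pi electrocyclic ring closure of a pentadienyl cation.

The backbone of the cation runs through five carbons: C5, C3, an unlabelled carbon, C4 and C9. C5 and C3 share a double bond, and so do C4 and C9. The unlabelled carbon stands between these two double bonds, carries one hydrogen and, as drawn, the formal positive charge. C3 is bonded to that charged carbon on one side of it, and C4, which has one hydrogen, on the other. The double bond between C4 and C9 is drawn trans, with the methyl group and the charged carbon on opposite sides of it. The two ends of the chain are therefore different: C5 has no substituent beyond its hydrogens, while C9 has the methyl group.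

Those two ends are the atoms that join. A new bond C5-C9 forms, C5-C3 drops to a single bond, and C4-C9 drops to a single bond. The product has a ring of five carbons, closed by that new bond. A double bond now joins C4 to the unlabelled carbon, and the formal positive charge is drawn on C3, which still bears the ethyl group. C9 is a stereocentre, drawn as one configuration, with its methyl group and hydrogen.

Geometries from B3LYP-D3(BJ)/def2-SVP; on them electronic energies in the gas phase, barriers from the reactant at its lowest located minimum. At B3LYP-D3(BJ)/def2-SVP this step's barrier is 11.9 kcal/mol, at B3LYP-D3(BJ)/def2-TZVP 11.9 kcal/mol: a move by 0.0 kcal/mol. Eight of ten of the 188 steps of its class computed alike show a move between -0.8 kcal/mol and +0.4 kcal/mol, with a median of 0.0 kcal/mol: this step lies inside that span. The class's median move, 0.0 kcal/mol, is small: what counts on a next step of this class computed alike is the allowance: the barrier at B3LYP-D3(BJ)/def2-SVP with the median added came within 0.8 kcal/mol of the barrier at B3LYP-D3(BJ)/def2-TZVP in eight of ten or more of these steps. For this step the sum is 11.9 kcal/mol and the barrier at B3LYP-D3(BJ)/def2-TZVP 11.9 kcal/mol: 0.0 kcal/mol apart, within the allowance; with nothing added the two barriers lie 0.0 kcal/mol apart; this step is one of the 188 steps counted.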